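In the step `CO[CH2:4][C:7][Cl:3]>>CO/[CH:4]=[CH:7]/[Cl:3]`, one bond has to be made and one has to be broken: H4-C7 forms and H4-C4 breaks. The hydrogen H4 stands on C4 in the reactant, and C4 also carries the methoxy group through its oxygen, and one further hydrogen. Counted around C4, the reactant has four bonded partners: the oxygen, H4, the further hydrogen and C7. Its neighbour C7 is bonded to C4 and Cl3 alone. In the product C7 is bonded to C4, Cl3 and the former H4, and C4-C7 rises to a double bond. C4 then has three partners: the oxygen, the remaining hydrogen and C7, joined by that double bond. The methoxy group stays on C4 in both drawings, and Cl3 stays on C7. The hydrogen H4 moves between two adjacent carbons. As drawn, from left to right, this step is a 1,2-shift of hydrogen in a singlet carbene.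

Two conventions apply to all the numbers that come. Barriers are counted from the minimum at the reactant end of the path; unless something else is named they are given in electronic energy, in the gas phase, at B3LYP-D3(BJ)/def2-SVP. Likewise, charges are IAO charges and bond orders are Wiberg bond orders in the IAO basis.

What remains open is how the passage of H4 from C4 to C7 runs in energy and in bond changes. The atoms to look at along the path are H4, C4 and C7. In the calculation, at 3% of the stretch of the path in which the bonds change the electronic energy at B3LYP-D3(BJ)/def2-SVP in the gas phase is 1.6 kcal/mol above the minimum at the reactant end of the path, with H4-C7 at 1.94 Å (bond order 0.09), H4-C4 at 1.13 Å (0.83).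

Where does the transition state lie? The transition state comes at 45% of the stretch of the path in which the bonds change. How high does the path stand at that saddle point? The computed climb comes to a barrier of 4.1 kcal/mol in electronic energy above the minimum at the reactant end of the path at B3LYP-D3(BJ)/def2-SVP in the gas phase, set beside a barrier of 4.6 kcal/mol in electronic energy above the minimum at the reactant end of the path at ωB97M-V/def2-TZVP//B3LYP-D3(BJ)/def2-SVP in the gas phase. How do the bond changes stand at the transition state? Judged by how far the bond changes have come, the transition state is early. The path has a single stage.

Where along the stretch is H4-C7 half changed? H4-C7 is half changed at 58% of the stretch of the path in which the bonds change. And where is H4-C4 half changed? H4-C4 is half changed at 56% of that stretch.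

Past the saddle point the same three atoms, H4, C4 and C7, remain the ones to look at. On the computed path, at 73% of the stretch of the path in which the bonds change the electronic energy at B3LYP-D3(BJ)/def2-SVP in the gas phase is 4.0 kcal/mol below the minimum at the reactant end of the path, with H4-C7 at 1.22 Å (bond order 0.69), H4-C4 at 1.49 Å (0.23). The point at 73% of that stretch is not the path's end: its energy stands 61.1 kcal/mol above the minimum at the product end of the path. The step has a -65.1 kcal/mol reaction energy in electronic energy between the minima at the two ends of the path at B3LYP-D3(BJ)/def2-SVP in the gas phase.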